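`Cl/[CH:9]=[CH:1]\[CH:7]=[CH2:8].O=C1C=CC(=O)[CH:4]=[C:3]1Br`

Two new bonds have to be made here, C8-C3 and C9-C4, and nothing has to be broken outright. The four-carbon unit is `Cl/[CH:9]=[CH:1]\[CH:7]=[CH2:8]`, a butadiene with a chlorine on C9. Its chain runs C9, C1, C7, C8. The other molecule is `O=C1C=CC(=O)[CH:4]=[C:3]1Br`, a quinone that carries a bromine on C3, with C4 next to it in the ring. C8 is the plain methylene end of the chain, and it goes to the carbon with the bromine. C9, the end with the chlorine, goes to C4.

The rest of the change can be read straight off the drawings. C8-C7 drops to a single bond, and C1-C9 drops to a single bond as well. C3-C4 drops to a single bond too. Between them, C7-C1 rises to a double bond. The result is `O=C1C=CC(=O)[C@H:4]2[C@@H:9](Cl)[CH:1]=[CH:7][CH2:8][C@@:3]12Br`, in which a new cyclohexene is joined to the old quinone ring along C3 and C4. The whole step is `Cl/[CH:9]=[CH:1]\[CH:7]=[CH2:8].O=C1C=CC(=O)[CH:4]=[C:3]1Br>>O=C1C=CC(=O)[C@H:4]2[C@@H:9](Cl)[CH:1]=[CH:7][CH2:8][C@@:3]12Br`.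

At the saddle point the reacting atoms form a ring of six atoms, and the approach that the calculation followed is the exo one. The saddle point and the minima on both sides were optimised at B3LYP-D3(BJ)/def2-SVP in the gas phase. Every other level was then applied as a single point on those same structures.

As someone who wants to use such a figure, I have three plain questions. How high is the barrier at the level of the optimisation? What do the other levels give for the same step? How far does each of them stand from the level of the optimisation?

A word on the convention comes ahead of any energy: barriers are counted from the separated molecules; unless something else is named they are given in electronic energy, in the gas phase, at B3LYP-D3(BJ)/def2-SVP.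

For the barrier, on the geometries optimised at B3LYP-D3(BJ)/def2-SVP, the saddle point's and those of the minima on both sides, the barrier in electronic energy above the separated molecules in the gas phase comes to 17.2 kcal/mol at B3LYP-D3(BJ)/def2-SVP, 18.0 kcal/mol at B3LYP-D3(BJ)/6-31G(d), 21.8 kcal/mol at B3LYP-D3(BJ)/def2-TZVP, 15.9 kcal/mol at PBE0-D3(BJ)/def2-SVP and 23.2 kcal/mol at ωB97X-D/def2-SVP.

The energy of the whole step comes next, in the same order of levels. The optimisation's own level has a reaction energy in electronic energy between the separate, relaxed molecules of the two sides at B3LYP-D3(BJ)/def2-SVP in the gas phase that comes to -43.2 kcal/mol. The next basis set yields a reaction energy in electronic energy between the separate, relaxed molecules of the two sides at B3LYP-D3(BJ)/6-31G(d)//B3LYP-D3(BJ)/def2-SVP in the gas phase that comes to -41.5 kcal/mol. The third basis set leads to a reaction energy in electronic energy between the separate, relaxed molecules of the two sides at B3LYP-D3(BJ)/def2-TZVP//B3LYP-D3(BJ)/def2-SVP in the gas phase that comes to -34.2 kcal/mol. Turning to the second functional, one finds a reaction energy in electronic energy between the separate, relaxed molecules of the two sides at PBE0-D3(BJ)/def2-SVP//B3LYP-D3(BJ)/def2-SVP in the gas phase that comes to -52.0 kcal/mol. The third functional returns a reaction energy in electronic energy between the separate, relaxed molecules of the two sides at ωB97X-D/def2-SVP//B3LYP-D3(BJ)/def2-SVP in the gas phase that comes to -49.0 kcal/mol.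

Now the shifts of the barrier, level by level. Set against B3LYP-D3(BJ)/def2-SVP, B3LYP-D3(BJ)/6-31G(d)//B3LYP-D3(BJ)/def2-SVP moves the barrier, counted from the separated molecules, by 0.7 kcal/mol, which counts as about the same, both in electronic energy in the gas phase. Set against B3LYP-D3(BJ)/def2-SVP, B3LYP-D3(BJ)/def2-TZVP//B3LYP-D3(BJ)/def2-SVP raises the barrier, counted from the separated molecules, by 4.6 kcal/mol, both in electronic energy in the gas phase. Set against B3LYP-D3(BJ)/def2-SVP, PBE0-D3(BJ)/def2-SVP//B3LYP-D3(BJ)/def2-SVP lowers the barrier, counted from the separated molecules, by 1.4 kcal/mol, both in electronic energy in the gas phase. Set against B3LYP-D3(BJ)/def2-SVP, ωB97X-D/def2-SVP//B3LYP-D3(BJ)/def2-SVP raises the barrier, counted from the separated molecules, by 6.0 kcal/mol, both in electronic energy in the gas phase. Outside that comparison, ωB97M-V/def2-TZVP, which benchmarks usually find more accurate, gives this step a barrier of 24.4 kcal/mol and a reaction energy of -43.9 kcal/mol on the same geometries.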